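`CS[C:6]([O:5][CH2:8][C:4](Br)=[CH2:9])=[S:1]`

S1-C9 forms and O5-C8 breaks in this step: `CS[C:6]([O:5][CH2:8][C:4](Br)=[CH2:9])=[S:1]>>CS[C:6](=[O:5])[S:1][CH2:9][C:4](Br)=[CH2:8]`. As drawn, from left to right, this step is a [3,3] rearrangement of an O-allylic thiono compound to the S-allylic thiolo compound, drawn as one step. What is the molecule on the left? C6 carries a double bond to S1, a single bond to O5 and a methylthio group. O5 holds the methylene C8, C8 is joined to C4, and C4 bears the bromine and a double bond to the methylene C9. And the molecule on the right? C6 carries a double bond to O5, a single bond to S1 and the methylthio group. S1 holds the methylene C9, C9 is joined to C4, and C4 bears the bromine and a double bond to the methylene C8. What do you read off the remaining bonds? C6-O5 rises to a double bond, S1-C6 drops to a single bond, C8-C4 rises to a double bond, and C4-C9 drops to a single bond. Electronic energies in the gas phase are used throughout; both levels are run on one set of geometries, from B3LYP-D3(BJ)/def2-SVP; a reaction energy is the difference between the reactant and the product, each at its lowest located minimum. The reaction energy of this step is -14.6 kcal/mol at M06-2X/def2-TZVP, -15.8 kcal/mol at ωB97M-V/def2-TZVP: a shift of -1.2 kcal/mol. Within the class, over 344 counted steps, the median shift is -1.4 kcal/mol and eight of ten fall between -1.8 kcal/mol and -1.1 kcal/mol; this step is among those counted and lies inside that span. For a further step of this class, its reaction energy at M06-2X/def2-TZVP less 1.4 kcal/mol stands for the one at ωB97M-V/def2-TZVP; 0.4 kcal/mol is the margin, that span's farthest reach from its median; the margin tells how well the one level can stand in for the other in this class, not how accurate either is. For this step the rule yields -14.6 kcal/mol less 1.4 kcal/mol, that is -16.0 kcal/mol, against -15.8 kcal/mol at ωB97M-V/def2-TZVP, 0.2 kcal/mol away, inside the margin.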